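`C[C@@H]([CH:4]=[O:2])[C:8](=O)[NH2:1]`

Student: If a paper quotes a barrier for this rearrangement, how far does that number move when the level of theory is changed?

Tutor: Begin with the ring in which the bonds change. At the saddle point the reacting atoms form a ring of four: N1, C8, C4 and O2. Now read the step from its structures, `C[C@@H]([CH:4]=[O:2])[C:8](=O)[NH2:1]>>C[C@H]1[C@@H:4]([O:2][NH2:1])[C:8]1=O`. In the reactant `C[C@@H]([CH:4]=[O:2])[C:8]([NH2:1])=O` one carbon carries a methyl group, an aldehyde group and a primary amide group. C4 is the aldehyde carbon and O2 its oxygen; C8 is the amide carbon and N1 its nitrogen. In the product `C[C@@H]1[C:8](=O)[C@@H:4]1[O:2][NH2:1]` the amino group sits on O2, and C4 and C8 are joined, so a ring of three carbons has closed. Four bonds are involved. C8-N1 breaks. O2-N1 forms. C4-C8 forms. C4-O2 drops to a single bond.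

The questions follow from there. How high is the climb to this saddle point? What is the energy between the two minima? How does each answer move from one level to the next?

A convention is needed for the energies: unless something else is named, an energy here is an electronic energy at B3LYP-D3(BJ)/def2-SVP in the gas phase, and a barrier is counted from the minimum at the reactant end of the path. The saddle point and the minima on both sides were optimised at that level, and every other level is a single point on those geometries. For the climb the calculation gives a barrier of 129.4 kcal/mol in electronic energy above the minimum at the reactant end of the path at B3LYP-D3(BJ)/def2-SVP in the gas phase. For the step as a whole it gives a reaction energy of 96.2 kcal/mol in electronic energy between the minima at the two ends of the path at B3LYP-D3(BJ)/def2-SVP in the gas phase.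

Take the same functional with its dispersion term removed. The calculation then gives a barrier of 129.2 kcal/mol in electronic energy above the minimum at the reactant end of the path at B3LYP/def2-SVP//B3LYP-D3(BJ)/def2-SVP in the gas phase. As for the term itself, at B3LYP-D3(BJ)/def2-SVP, in electronic energy, the D3(BJ) dispersion term moves the barrier, counted from the minimum at the reactant end of the path, by 0.2 kcal/mol, which counts as about the same. The step as a whole comes out with a reaction energy of 95.3 kcal/mol in electronic energy between the minima at the two ends of the path at B3LYP/def2-SVP//B3LYP-D3(BJ)/def2-SVP in the gas phase.

Next comes another functional with another basis set. Here the calculation gives a barrier of 129.7 kcal/mol in electronic energy above the minimum at the reactant end of the path at M06-2X/def2-TZVP//B3LYP-D3(BJ)/def2-SVP in the gas phase, and going from B3LYP-D3(BJ)/def2-SVP to M06-2X/def2-TZVP//B3LYP-D3(BJ)/def2-SVP, in electronic energy in the gas phase, moves the barrier, counted from the minimum at the reactant end of the path, by 0.2 kcal/mol, which counts as about the same. Beside it stands a reaction energy of 93.1 kcal/mol in electronic energy between the minima at the two ends of the path at M06-2X/def2-TZVP//B3LYP-D3(BJ)/def2-SVP in the gas phase.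

One functional remains, with that same basis set. The calculation gives a barrier of 130.0 kcal/mol in electronic energy above the minimum at the reactant end of the path at ωB97M-V/def2-TZVP//B3LYP-D3(BJ)/def2-SVP in the gas phase. For the step as a whole it gives a reaction energy of 94.2 kcal/mol in electronic energy between the minima at the two ends of the path at ωB97M-V/def2-TZVP//B3LYP-D3(BJ)/def2-SVP in the gas phase. As for the shift of the barrier, going from B3LYP-D3(BJ)/def2-SVP to ωB97M-V/def2-TZVP//B3LYP-D3(BJ)/def2-SVP, in electronic energy in the gas phase, moves the barrier, counted from the minimum at the reactant end of the path, by 0.6 kcal/mol, which counts as about the same.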